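`Fc1ccc(C[CH:4]=[O+:2][BH3-:5])cc1`

Which bonds have to be made and broken between H5, C4 and B5 in `Fc1ccc(C[CH:4]=[O+:2][BH3-:5])cc1>>Fc1ccc(C[CH2:4][O:2][BH2:5])cc1`? As drawn, from left to right, this step is a hydride shift from boron to carbon in the Lewis adduct of a borane and a carbonyl compound. You need two changes: H5-C4 forms and B5-H5 breaks. H5 starts on boron and ends on carbon.

What do you have on the left? Take `[BH3-:5][O+:2]=[CH:4]Cc1ccc(F)cc1`, an aldehyde whose oxygen, O2, carries a borane unit. The drawing gives O2 a formal positive charge and B5 a formal negative charge, and C4 and O2 share a double bond. What sits at C4 besides? A methylene group links it to a benzene ring, and that ring has a fluorine para to the link. B5 carries three hydrogens, and H5 is one of them.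

And on the right? Take `[BH2:5][O:2][CH2:4]Cc1ccc(F)cc1`, an alkoxyborane with both formal charges gone. C4-O2 drops to a single bond. C4 now carries two hydrogens, the former H5 among them, which makes the former carbonyl carbon a methylene group. B5 keeps two hydrogens. How many molecules do you count on each side? One on the left and one on the right.

The class is one in which one molecule becomes another; a reaction energy here is the product side's energy less the reactant side's, taken between the reactant and the product, each at its lowest located minimum; a single level serves throughout, B3LYP-D3(BJ)/def2-SVP in the gas phase, for geometries and harmonic frequencies too. This step has an electronic reaction energy of -39.4 kcal/mol; with zero-point energy it stands at -36.7 kcal/mol: a correction of +2.7 kcal/mol. Zero-point energy is what vibrations hold even at absolute zero; no molecule is gained or lost here, so the correction reflects stiffer or softer vibrations, not more or fewer of them. Taking every class together, over 14,077 computed steps in which one molecule becomes another, none larger than 26 non-hydrogen atoms, the middle one of the corrections is 0.0 kcal/mol; four in five stay between -0.9 kcal/mol and +1.8 kcal/mol; for a step whose class is not counted, that gives: the electronic reaction energy as it stands, margin 1.8 kcal/mol. +2.6 kcal/mol is the median correction of 253 counted steps of this one class; four in five of them lie from +2.1 kcal/mol to +2.8 kcal/mol; the step told here stands inside that range. On a further step of the class the estimate of the reaction energy with zero-point energy is its electronic reaction energy plus 2.6 kcal/mol, give or take 0.5 kcal/mol, that range's farthest reach from its median; what the margin covers is the correction's spread, not the error of a reaction energy. Here the rule by the count of molecules leaves -39.4 kcal/mol as it stands, and the calculation gives -36.7 kcal/mol: a gap of 2.7 kcal/mol, outside that rule's margin of 1.8 kcal/mol. The class's rule on this step: -39.4 kcal/mol plus 2.6 kcal/mol gives -36.8 kcal/mol, 0.1 kcal/mol from the computed -36.7 kcal/mol, inside the class's margin of 0.5 kcal/mol; the nearer estimate is the class's.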